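Start with the bonds you have to make and break in this step, drawn with labels on the reacting atoms: `COC(OC)[C:5]1=[CH:9][C:8](=O)[C@@H:4]1F>>COC(OC)/[C:5]([CH:9]=[C:8]=O)=[CH:4]\F`. What has to be made from nothing? No new bond forms between atoms that were apart. What has to go? One bond breaks, C8-C4, and the ring opens with it.

Now read the left-hand side atom by atom. The ring has four members, C5, C9, C8 and C4, with a double bond between C5 and C9. C8 carries the carbonyl oxygen, C4 carries the fluorine and a hydrogen, C9 carries a hydrogen, and C5 carries the dimethoxymethyl group. On the right-hand side the same atoms stand in an open chain, C4, C5, C9, C8, with the oxygen still on C8. Where does each label end up? C4 is doubly bonded to C5, and C8 sits between C9 and the oxygen with a double bond to each. Compare the two drawings bond by bond and you find further changes. C8-C9 rises to a double bond, C5-C4 rises to a double bond, and C9-C5 drops to a single bond. The step drawn here, read from left to right, is an electrocyclic ring opening of a cyclobutenone to a vinylketene.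

Now for the path, and a word on how its numbers are told: here the level is B3LYP-D3(BJ)/def2-SVP in the gas phase, energies are told in electronic energy and a barrier is measured from the minimum at the reactant end of the path, save where something else is named. For the bonds, by bond order is meant the Wiberg bond order in the IAO basis. Along the path the bonds change in one stage.

Keep your eye on C8 and C4 as you walk along. How long is C8-C4 on the way up, and what bond order does it have there? 49% of the way along the stretch of the path in which the bonds change, the electronic energy at B3LYP-D3(BJ)/def2-SVP in the gas phase lies 20.9 kcal/mol above the minimum at the reactant end of the path; C8-C4 measures 1.97 Å (bond order 0.57). By which point has that bond gone through the middle of its change? C8-C4 has made half of its change by 56% of the stretch of the path in which the bonds change. And where does the transition state lie? 60% of that stretch lies before the transition state. How do you grade that position? Judged by how far the bond change has come at the transition state, 57% (under 40% early, over 60% late), the transition state is central; the per cent of the stretch says where it lies on the way, which is another measure. How high is the barrier you have to cross? The climb comes out as a 22.8 kcal/mol barrier in electronic energy above the minimum at the reactant end of the path at B3LYP-D3(BJ)/def2-SVP in the gas phase. Beside it stands a 26.4 kcal/mol barrier in electronic energy above the minimum at the reactant end of the path at ωB97M-V/def2-TZVP//B3LYP-D3(BJ)/def2-SVP in the gas phase.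

Now take C8 and C4 once more, on the far side of the saddle point. What remains of C8-C4 there? 98% of the way along the stretch of the path in which the bonds change, the electronic energy at B3LYP-D3(BJ)/def2-SVP in the gas phase lies 10.8 kcal/mol above the minimum at the reactant end of the path; C8-C4 measures 2.47 Å (bond order 0.10). The path goes on beyond the point at 98% of that stretch: the energy there is still 13.8 kcal/mol above the minimum at the product end of the path. The calculation gives a reaction energy that comes to -3.0 kcal/mol in electronic energy between the minima at the two ends of the path at B3LYP-D3(BJ)/def2-SVP in the gas phase.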